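On seeing the two structures, the forecaster pictured a double hydrogen transfer around a ring of six atoms. The forecaster reasoned that the hydroxyl hydrogen would travel as a proton to the nitrogen end of the cumulene. It reasoned that the hydrogen on the neighbouring carbon would travel as a hydride to the central carbon.

What would that mean for the two new bonds? The forecaster argued that the amino group at the other end of the cumulene should push electron density toward the nitrogen, so that the proton should be handed over readily. The forecaster thought the same push should dampen the appetite of the central carbon for a hydride. The hydride transfer was therefore expected to carry the main part of the climb. From this the forecaster guessed a new bond to nitrogen that would be tighter than the new bond to carbon.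

How high would the climb be, and where would its top lie? The forecaster judged the alcohol to be a middling giver of hydride. It reasoned that an uncatalysed transfer of this kind should cost a good deal of energy. The forecaster held that the energy released should pull the top toward neither end, so the guess for the transition state was central.

Now the structures themselves. The reaction is `C[CH2:5][OH:4].NC=[C:1]=[NH:7]>>C[CH:5]=[O:4].N/C=[CH:1]/[NH2:7]`, and partner A is `C[CH2:5][OH:4]`, which bears O4, H4, C5 and H5, and partner B is `[NH:7]=[C:1]=CN`, which bears C1 and N7. Four bonds to hydrogen are at stake. C5-H5 breaks and O4-H4 breaks in partner A. H5-C1 forms and H4-N7 forms on partner B. In the drawing, C5-O4 rises to a double bond and N7-C1 drops to a single bond. The products are `CC=O` and `N/C=C/N`.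

Where do the two hydrogens stand at the top of the path? The calculation gives H5-C1 at 1.42 Å and H4-N7 at 1.28 Å and C5-H5 at 1.29 Å and O4-H4 at 1.19 Å at the transition state. For reference, it finds C5-H5 measuring 1.11 Å at the reactant end of the path and O4-H4 measuring 0.98 Å. The new bonds settle at H5-C1 measuring 1.10 Å at the product end of the path and H4-N7 measuring 1.02 Å.

How far have the bonds changed there? A word on the measures is needed: the bond orders are of Wiberg's kind, in the IAO basis and the charges are IAO charges, at B3LYP-D3(BJ)/def2-SVP. On the side of the carbon-bound hydrogen, at the transition state, C5-H5 and H5-C1 are about equally far along. On the side of the hydroxyl hydrogen, at the transition state, O4-H4 and H4-N7 are about equally far along. Over the whole set, the four forming and breaking bonds have made 42% of their change in bond order on average at the transition state. The calculation also gives a synchronicity of 0.96 at the transition state.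

Does the path have a pause in it? According to the calculation, the path runs in one stage, and along the path H4-N7 and H5-C1 change together. The saddle point carries a single imaginary frequency of 1490i cm-1.

Which hydrogen moves in that mode? The calculation finds that of the stretching of the four forming and breaking bonds in the imaginary mode, O4-H4 makes up 34%. On the carbon side, of the stretching of the four forming and breaking bonds in the imaginary mode, C5-H5 makes up 14%.

How much charge passes between the two molecules? By the calculation, partner A has given up 0.08 e of charge at the transition state.

Then the energies. As a convention, energies are given in electronic energy at ωB97M-V/def2-TZVP//B3LYP-D3(BJ)/def2-SVP in the gas phase, unless something else is named, and a barrier is counted from the complex of the two partners. The calculation gives a barrier of 33.0 kcal/mol in electronic energy above the complex of the two partners at ωB97M-V/def2-TZVP//B3LYP-D3(BJ)/def2-SVP in the gas phase. Across the whole step it gives a reaction energy of -17.8 kcal/mol in electronic energy between the minima at the two ends of the path at ωB97M-V/def2-TZVP//B3LYP-D3(BJ)/def2-SVP in the gas phase.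

What does each molecule pay to reach the shape it has at the top? The calculation finds that the 38.7 kcal/mol of electronic energy to distort partner A, the 13.9 kcal/mol of electronic energy to distort partner B and the electronic interaction energy of -36.5 kcal/mol between them add up to the barrier of 16.1 kcal/mol in electronic energy above the separated molecules at B3LYP-D3(BJ)/def2-SVP in the gas phase.

The guesses can now be taken one at a time. On the height of the climb, the blind forecast of 28.0 kcal/mol for the barrier in electronic energy above the complex of the two partners at ωB97M-V/def2-TZVP//B3LYP-D3(BJ)/def2-SVP in the gas phase came out 5.0 kcal/mol too low.

On the new bond to carbon, the blind forecast of 1.35 Å for H5-C1 at the transition state came out 0.07 Å too short, which counts as a hit.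

On the new bond to nitrogen, the forecast of 1.25 Å for H4-N7 came out 0.03 Å too short, which counts as a hit.

On the place of the top along the path, the blind forecast that the transition state would be central holds: this is a central transition state.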